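Only the structures, the bonds that change, the level, the medium and the question stood before the forecaster; no number of the calculation was in sight. The reaction as drawn is `C1C(CCCC1)n1ncc(OCC)[c:7](c1=O)[Cl:2].c1ccc[n-:1]1>>C1CCCCC1n1ncc([c:7](-[n:1]2cccc2)c1=O)OCC.[Cl-:2]`. The substrate has a six-membered ring with two adjacent nitrogens, and C7 stands between the carbonyl carbon and the ethoxy-bearing carbon. The pyrrolide carries its formal negative charge on N1, in a five-membered ring. C7-N1 forms and C7-Cl2 breaks, which gives chloride.

What happens here is an attack of an anion at a halogen-bearing aromatic carbon.

The forecaster reasoned that the carbonyl and the chlorine should make C7 electrophilic through induction. It reasoned that attack at C7 would put negative charge mainly on the ethoxy-bearing carbon. From there the charge could pass into the carbon-nitrogen double bond and onto the ring nitrogen of that bond. The ethoxy group was expected to oppose that charge by donating electrons into the same position. The forecaster judged the pyrrolide a weak nucleophile because its charge would be spread over its ring. The pyrrolide should also be bound fairly well to the substrate in the reactants, which would cost part of the gas-phase advantage of a bare anion. The forecaster concluded that the barrier should stand above that of a strongly activated arene and should stay short of prohibitive. For the geometry, it reasoned that a weak nucleophile and a moderately activated ring would need a well developed new bond at the transition state. The bond to chlorine was expected to be clearly stretched there as chloride began to depart.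

Behind the energies and geometries stands OrbMol v2, which is a neural network potential. Values are gas-phase electronic energy, counted from the partners' complex. For the step as drawn, the computation yields a barrier of 19.7 kcal/mol. The blind guess of 16.0 kcal/mol for the barrier turned out 3.7 kcal/mol too low. The step as drawn has a -33.4 kcal/mol reaction energy between the path's two minima, the products lying together as one complex. A single arrangement and conformer of the partners was followed, and a lower one may exist.

Bond orders (Wiberg) and charges were computed with GFN2-xTB. Now the new bond to nitrogen. The optimised structures give a C7-N1 distance of 1.41 Å at the product end. Beside it stand C7-N1 with a bond order of 0.39 at the transition state and C7-N1 measuring 1.98 Å in the transition structure. The guess of 1.85 Å for C7-N1 proved 0.13 Å too short.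

The bond to chlorine remains. The calculation finds C7-Cl2 at 1.72 Å at the reactant end of the path. Next come C7-Cl2 with a bond order of 0.95 at the saddle point and C7-Cl2 measuring 1.75 Å in the transition structure. The guess of 2.10 Å for C7-Cl2 proved 0.35 Å too long. The potential stands in for ωB97M-V with def2-TZVPD. The energy of the saddle point was lowered by three tenths of a kcal/mol, to agree with DFT on steps of this kind.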